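Bonds to make and break in `C[C:9]([CH3:5])=[C:3](C)[N-:7][N+:8]#[C:1]c1ccccc1Cl>>C[C:9](=[CH2:5])/[C:3](C)=[N:7]\[N:8]=[CH:1]\c1ccccc1Cl`: H5-C1 has to form and H5-C5 has to break. As drawn, from left to right, this step is a [1,6] shift of hydrogen from a methyl group, cis to the dipole on the far carbon of the vinyl group, to the nitrile carbon of an N-vinyl nitrile imine, giving an azine. This shift is one of two rival steps of this nitrile imine, and this calculation does not show it to beat the other, ring closure to a 4H-pyrazole.

Start with the reactant, a nitrile imine. C1 carries the ortho-chlorophenyl group and no hydrogen, and it is triple-bonded to N8, which has the formal plus charge. N8 is singly bonded to N7, which has the formal minus charge. N7 is bonded to C3, and that is where the vinyl group begins: C3 bears a methyl group and a double bond to C9. C9 bears two methyl groups. C5 is one of them, and H5 is one of the three hydrogens on C5. The atoms between the two ends of the shift are easy to lose track of, so here is the chain in full: C5, C9, C3, N7, N8, C1, six atoms, with H5 leaving one end and arriving at the other.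

In the product, an azine, C1 bears the former H5 beside its ortho-chlorophenyl group, and C5 is a methylene end with two hydrogens. C5-C9 rises to a double bond, C3-N7 rises to a double bond, and C9-C3 drops to a single bond. N8-C1 is drawn double where it was drawn triple. N7 and N8 carry no formal charge now.

Counted from the reactant at its lowest located minimum: electronic energies, gas phase, geometries from B3LYP-D3(BJ)/def2-SVP throughout. This step's barrier reads 24.5 kcal/mol at B3LYP-D3(BJ)/def2-SVP and 24.3 kcal/mol at ωB97M-V/def2-TZVP, a move by -0.2 kcal/mol. Over 99 steps of the class, computed alike, that change has a median of +1.3 kcal/mol; its middle eight tenths run from -0.2 kcal/mol to +2.3 kcal/mol: this step lies at the lower edge of that span. A median move of +1.3 kcal/mol is less than the scatter around it: the allowance counts for more than the median; for a next step computed alike, put the ωB97M-V/def2-TZVP barrier at the B3LYP-D3(BJ)/def2-SVP barrier plus the class's median, allowance 1.5 kcal/mol: it held in eight of ten or more of these steps. Left as it stands, this step's 24.5 kcal/mol at B3LYP-D3(BJ)/def2-SVP lies 0.2 kcal/mol from its barrier at ωB97M-V/def2-TZVP; the sum comes to 25.8 kcal/mol with the median, 1.5 kcal/mol away: within the allowance; for this one step adding the median widens the miss. This step is one of the 99 steps counted.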